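Which bonds change in the step `Cl[B-:1](Cl)([CH2:6][CH:3]=[CH2:2])[N+:4](C1OCCO1)=[CH2:5]>>Cl[B:1](Cl)[N:4](C1OCCO1)[CH2:5][CH2:2][CH:3]=[CH2:6]`, and how does its barrier depend on the kind of calculation used? In the reactant `[CH2:2]=[CH:3][CH2:6][B-:1](Cl)(Cl)[N+:4](=[CH2:5])C1OCCO1`, B1 bears two chlorine atoms and carries a formal negative charge. Its third substituent is the allyl group, bound through the methylene carbon C6, with C3 next along the chain and C2 as the methylene end of the double bond C2-C3. Its fourth bond goes to N4, which carries a formal positive charge. N4 is doubly bonded to the methylene carbon C5 and also bears a five-membered ring of two oxygen atoms and three carbon atoms, attached through the carbon between the two oxygens. The step drawn here, read from left to right, is a transfer of the allyl group from boron to the imine carbon within the adduct of an allylborane with an imine, over a ring of six, giving an aminoborane. C2-C5 forms and C6-B1 breaks. C3-C6 rises to a double bond, while C2-C3 and N4-C5 each drop to a single bond. The ring of the reacting atoms at the saddle point is a chair. New in the product `[CH2:6]=[CH:3][CH2:2][CH2:5][N:4]([B:1](Cl)Cl)C1OCCO1` are the bond C2-C5 and a terminal double bond at C3-C6; B1 now bears two chlorine atoms and N4, and neither B1 nor N4 carries a formal charge. Both barriers are electronic energies in the gas phase, counted from the reactant at its lowest located minimum, on geometries from B3LYP-D3(BJ)/def2-SVP. Between M06-2X/def2-TZVP and ωB97M-V/def2-TZVP this step's barrier moves by +0.5 kcal/mol: from 5.7 kcal/mol to 6.2 kcal/mol. In its class the 192 steps computed alike have a median move of +0.9 kcal/mol; eight of ten moves range from +0.5 kcal/mol to +1.2 kcal/mol: this step lies at the lower edge of that span. The ωB97M-V/def2-TZVP barrier of a next step computed alike is estimated from its M06-2X/def2-TZVP barrier by adding the class's median, and 0.4 kcal/mol is the allowance: of the steps counted, eight of ten or more bear that out. With nothing added this step's barrier at M06-2X/def2-TZVP lies 0.5 kcal/mol from the one at ωB97M-V/def2-TZVP; the class's median brings it to 6.6 kcal/mol, which is 0.4 kcal/mol off: within the allowance. This step belongs to the 192 steps counted.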